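At the reactant end of the path stand two molecules, `Fc1cccc([C:7]#[N+:4][S-:5])c1` and `CS[CH:6]=[CH2:8]`. In the first, a benzene ring carries a fluorine atom and, meta to it, the carbon C7; C7 is triple-bonded to N4, and N4 is bonded to S5. The formal positive charge sits on N4 and the formal negative charge on S5, so the three atoms C7, N4 and S5 make up a chain with a charged nitrogen in the middle. In the second molecule, C6 carries a methylthio group and is double-bonded to C8, a methylene end. The reaction as drawn is `Fc1cccc([C:7]#[N+:4][S-:5])c1.CS[CH:6]=[CH2:8]>>CS[C@@H:6]1[S:5][N:4]=[C:7](c2cccc(F)c2)[CH2:8]1`. The step drawn here, read from left to right, is a 1,3-dipolar cycloaddition of a nitrile sulfide to an alkene.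

Two bonds form. C7-C8 is a new bond between the carbon of the triple bond and the methylene end, and S5-C6 is a new bond between the sulfur and the carbon that bears the methylthio group. C8-C6 drops to a single bond. C7-N4 is a triple bond on the left of the arrow and a double bond on the right, and the nitrogen stays bonded to the sulfur. The formal charges are gone on the right. The product, `CS[C@H]1CC(c2cccc(F)c2)=NS1`, has a five-membered ring with one sulfur, one nitrogen and three carbons in it; the methylthio group and the fluorophenyl ring are its two substituents.

Two conventions apply from here on. Barriers are counted from the complex of the two partners; unless something else is named they are given in electronic energy, in the gas phase, at B3LYP-D3(BJ)/def2-SVP. The charges are IAO charges and the bond orders are of Wiberg's kind, in the IAO basis.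

Where on the path does the transition state lie? The transition state lies at 28% of the stretch of the path in which the bonds change, and judged by how far the bond changes have come, the transition state is early. The atoms to look at are C7 and C8, and S5 and C6. 28% into the stretch of the path in which the bonds change, the electronic energy at B3LYP-D3(BJ)/def2-SVP in the gas phase stands at 11.4 kcal/mol above the complex of the two partners; C7-C8 is 2.21 Å long (bond order 0.30), S5-C6 is 3.00 Å long (0.18). How high is the barrier? The calculation gives a barrier in electronic energy above the complex of the two partners at B3LYP-D3(BJ)/def2-SVP in the gas phase that comes to 11.4 kcal/mol. The same saddle point carries a barrier in electronic energy above the complex of the two partners at ωB97M-V/def2-TZVP//B3LYP-D3(BJ)/def2-SVP in the gas phase that comes to 15.0 kcal/mol.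

How many stages does the path have? The path runs in one stage. Do the two new bonds change together or one after the other? C7-C8 is half changed at 38% of the stretch of the path in which the bonds change, and S5-C6 is half changed at 54% of that stretch.

Then the bonds to look at are C7-C8 and S5-C6. 98% into the stretch of the path in which the bonds change, the electronic energy at B3LYP-D3(BJ)/def2-SVP in the gas phase stands at 28.6 kcal/mol below the complex of the two partners; C7-C8 is 1.53 Å long (bond order 0.98), S5-C6 is 2.08 Å long (0.85). The point at 98% of that stretch is not the path's end: its energy stands 6.8 kcal/mol above the minimum at the product end of the path. The step has a -35.4 kcal/mol reaction energy in electronic energy between the minima at the two ends of the path at B3LYP-D3(BJ)/def2-SVP in the gas phase. B3LYP-D3(BJ)/def2-SVP puts this step's reaction energy too high: on the same geometries ωB97M-V/def2-TZVP gives -45.4 kcal/mol.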